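Bonds to make and break, labels as in `C[C:3]#[N+:7][N-:5][C:6](c1ccc([N+](=O)[O-])cc1)=[O:2]>>C[c:3]1[n:7][n:5][c:6](-c2ccc([N+](=O)[O-])cc2)[o:2]1`: C3-O2 has to form, C6-O2 drops to a single bond, N5-C6 rises to a double bond, and C3-N7, triple as drawn on the left, ends up as a ring bond. As drawn, from left to right, this step is a ring closure of an N-acyl nitrile imine to a 1,3,4-oxadiazole. C3-O2 is the one new connection; the other three are changes of order between atoms that stay bonded, and no bond breaks outright.

Reactant first, `C[C:3]#[N+:7][N-:5][C:6](=[O:2])c1ccc([N+](=O)[O-])cc1`, an open chain read from its methyl end. The methyl group sits on C3, and C3 is triply bonded to N7, which carries the formal plus charge. Next along the chain comes N5, with the formal minus charge, and N5 is singly bonded to C6. C6 is a carbonyl carbon, double-bonded to O2, and it also bears a para-nitrophenyl group. The two ends of the reacting chain are therefore C3 and O2, with N7, N5 and C6 between them. Beyond the chain, C3 has the methyl group as its one substituent and C6 has the aryl ring as its one substituent; N7, N5 and O2 carry nothing else. No reacting atom bears a hydrogen. The nitro group stands on the aryl ring, para to the ring carbon attached to C6.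

The product `C[c:3]1[n:7][n:5][c:6](-c2ccc([N+](=O)[O-])cc2)[o:2]1` has a new five-membered ring with one oxygen and two nitrogens, and the plus and minus on N7 and N5 are gone. C3 now bears O2 as well as the methyl group and N7; C6 bears O2, N5 and the aryl ring.

Geometries from B3LYP-D3(BJ)/def2-SVP; on them electronic energies in the gas phase, barriers from the reactant at its lowest located minimum. Between B3LYP-D3(BJ)/def2-SVP and ωB97M-V/def2-TZVP this step's barrier moves by -1.9 kcal/mol: from 7.2 kcal/mol to 5.3 kcal/mol. The 44 steps of its class computed alike show -1.4 kcal/mol in the median for that change, eight of ten between -2.2 kcal/mol and -1.3 kcal/mol: this step lies inside that span. In eight of ten or more of these steps the class's median, added to the barrier at B3LYP-D3(BJ)/def2-SVP, gave the barrier at ωB97M-V/def2-TZVP to within 0.8 kcal/mol: on a next step of the class computed alike allow for that much. Held against this step: the sum, 5.8 kcal/mol, lies 0.5 kcal/mol from the barrier at ωB97M-V/def2-TZVP, 5.3 kcal/mol: inside the allowance.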